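The bonds at issue in `FC(F)(F)[C:1]1=[C:8](C(F)(F)F)[C@:9]2(c3ccco3)O[C@H:5]1[CH:3]=[CH:7]2>>FC(F)(F)[C:1]#[C:8]C(F)(F)F.c1coc(-[c:9]2o[cH:5][cH:3][cH:7]2)c1` are C9-C8 and C5-C1, and both break. The reactant's other changes are bond-order changes between atoms that stay joined, and none of the atoms that part gains a new partner. As drawn, from left to right, this step is a retro-Diels-Alder loss of an alkyne from a 7-oxanorbornadiene to a furan.

The reactant is a bicyclic molecule with two bridgehead carbons, C5 and C9. Three bridges join them: a single oxygen atom, the pair C3 and C7 linked by a double bond, and the pair C1 and C8 linked by a double bond. C1 is bonded to C5, and C8 is bonded to C9. A trifluoromethyl group stands on C1 and another on C8. The two broken bonds end at bridgeheads that carry different groups: C5 bears a hydrogen atom, whereas C9 bears a furan ring, attached through the ring carbon next to that ring's oxygen. C3 and C7 each bear one hydrogen atom.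

The product side holds two separate molecules. One is a linear alkyne with a trifluoromethyl group at each end, in which C1-C8 rises to a triple bond. The other consists of two furan rings joined by a single carbon-carbon bond. One of its five-membered rings is the new one, made up of the oxygen atom, C9, C7, C3 and C5. In that ring, C9-C7 and C3-C5 each rise to a double bond, and C7-C3 drops to a single bond.

One set of geometries, optimised at B3LYP-D3(BJ)/def2-SVP, serves both levels; reaction energies are differences between the separate, relaxed molecules of the two sides; the energies are electronic, in the gas phase. From B3LYP-D3(BJ)/def2-SVP to B3LYP-D3(BJ)/def2-TZVP this step's reaction energy goes from 19.0 kcal/mol to 12.0 kcal/mol: a shift of -7.0 kcal/mol. Over 242 counted steps of this class, the median shift is -4.5 kcal/mol, with eight of ten between -6.1 kcal/mol and -3.8 kcal/mol; among those counted, this step lies under that span. On a further step of the class, its reaction energy at B3LYP-D3(BJ)/def2-SVP less 4.5 kcal/mol stands for the one at B3LYP-D3(BJ)/def2-TZVP, give or take 1.6 kcal/mol, as far as that span reaches from the median; the margin tells how well the one level can stand in for the other in this class, not how accurate either is. For this step the rule yields 19.0 kcal/mol less 4.5 kcal/mol, that is 14.5 kcal/mol, against 12.0 kcal/mol at B3LYP-D3(BJ)/def2-TZVP; the difference, 2.5 kcal/mol, is outside the margin. With the geometries unchanged, a better level, ωB97M-V/def2-TZVP, gives this step a reaction energy of +22.9 kcal/mol.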